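Which bonds change when methanol meets this aldehyde, and what stands at the reacting atoms?

Read the groups off the drawing, `[CH3:4][OH:9].C1COC([CH:8]=[O:2])O1>>[CH2:4]=[O:9].C1COC([CH2:8][OH:2])O1`: C4 of methanol carries three hydrogens, H4 among them, and the hydroxyl oxygen O9, which holds H9. The step drawn here, read from left to right, is an uncatalysed transfer of two hydrogens from an alcohol to a carbonyl group. In the aldehyde, C8 holds one hydrogen and a double bond to O2, and its remaining bond runs to a ring carbon. That carbon is bonded to both oxygens of a five-membered ring, whose other two atoms are methylene carbons. H4 passes from C4 to C8: H4-C4 breaks and H4-C8 forms. H9 passes from O9 to O2: O9-H9 breaks and H9-O2 forms. C4-O9 rises to a double bond in formaldehyde, and C8-O2 drops to a single bond in the alcohol product.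

The barriers told here are electronic energies, all at B3LYP-D3(BJ)/def2-SVP; each barrier stands above the separated molecules; nothing was optimised in a solvent model: the gas-phase geometries are kept, and the energy in such a model is computed on them as they are. This step's barrier stands at 19.2 kcal/mol in the gas phase and at 21.1 kcal/mol in a conductor-like polarizable continuum model of acetonitrile: the change of medium shifts the barrier by +1.9 kcal/mol. Looking at all 249 counted steps of this class, the median of the shifts is +2.4 kcal/mol, and +1.7 kcal/mol to +3.0 kcal/mol is the span of eight in ten; this step, itself counted, lies within that span. For a further step that belongs to this class, the estimate of the barrier in the conductor-like model of acetonitrile is the value in the gas phase plus 2.4 kcal/mol, plus or minus 0.7 kcal/mol, the farthest that the span runs from its median; the margin is on the shift alone, not on how true the continuum model is. Carried out on this step, the rule gives 19.2 kcal/mol plus 2.4 kcal/mol, that is 21.6 kcal/mol; the calculation in the conductor-like model of acetonitrile gives 21.1 kcal/mol, and that leaves 0.5 kcal/mol, inside the margin; without the 2.4 kcal/mol of the rule the gap is 1.9 kcal/mol. With the geometries unchanged, a better level, ωB97M-V/def2-TZVP, gives this step a gas-phase barrier of 28.2 kcal/mol.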